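The groups on and next to the reacting atoms can be read off the drawing `Cl[C:5]([CH:4]=[CH2:1])=[CH2:6].N#C[C:7]#[C:9]C#N>>N#C[C:7]1=[C:9](C#N)[CH2:6][C:5](Cl)=[CH:4][CH2:1]1`. One molecule is a butadiene with a single substituent: a chlorine atom on the inner carbon C5, which is bonded to the methylene end C6. The other inner carbon, C4, bears a hydrogen and links C5 to the second methylene end, C1. The second molecule is an alkyne whose carbons C7 and C9 each bear a cyano group. Its two ends are alike as drawn, and those of the diene differ: only C6 is bonded to the carbon that holds the chlorine. The ends of the diene add across the alkyne, and C1-C7 forms and C6-C9 forms in the same step. Within the diene, C1-C4 drops to a single bond, C5-C6 drops to a single bond, and C4-C5 rises to a double bond. The triple bond C7-C9 becomes a double bond. The two new bonds close a ring of six atoms, in which C1 and C6 are methylene carbons and C7 and C9 are alkene carbons.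

Of this reaction's class 36 reactions are computed by us and summarised on a card (the numbers of one class's reactions, counted together); each is, as drawn, a Diels-Alder reaction with an alkyne as the dienophile; all of them pair cyanoacetylene or dicyanoacetylene with a cyclopentadiene or a furan that bears one group, or with a 1,3-butadiene that bears one or two groups; their size: 10 to 11 non-hydrogen atoms in all. Energies are electronic energies at ωB97M-V/def2-TZVP//B3LYP-D3(BJ)/def2-SVP in the gas phase; a barrier counts from the separated molecules. Eight of ten barriers of the card lie between 15.7 kcal/mol and 22.2 kcal/mol; the median is 17.5 kcal/mol. Tried on its own members, each left out in turn, the median of the others misses the calculated barrier by 2.0 kcal/mol on the mean; 64% of these estimates lie within two kcal/mol. Made without this reaction, the estimate is 17.5 kcal/mol. For this reaction the calculation gives a barrier of 16.9 kcal/mol. Of the card's barriers eight in ten fill a range, and this one lies inside it. Estimate and calculation lie 0.6 kcal/mol apart, the estimate too high; on the mean the card errs by 2.0 kcal/mol, so this miss is the smaller. The two forming bonds go by length on the card: the shorter of each reaction with the shorter ones, the longer with the longer; at the saddle point, eight of ten of the card's reactions show the shorter forming bond (C6-C9 here) at 1.97 Å to 2.21 Å; estimate 2.07 Å, calculation 2.25 Å; eight of ten of the card's reactions show the longer forming bond (C1-C7 here) at 2.37 Å to 2.76 Å; estimate 2.52 Å, calculation 2.39 Å.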